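The step as drawn is `Clc1cccc(/[C:6](=[CH:1]/[CH:3]=[CH2:7])[CH:5]=[CH2:4])c1>>Clc1cccc([C:6]2=[CH:5][CH2:4][CH2:7][CH:3]=[CH:1]2)c1`, and the one substituent on its carbon chain stands on an inner atom of that chain: a chlorophenyl ring, with the chlorine meta to the point of attachment, is bonded to C6. As drawn, from left to right, this step is a 6 pi electrocyclic ring closure.

The reactant is an open-chain triene of six carbons, linked in the sequence C7, C3, C1, C6, C5, C4. Its three double bonds are C7-C3, C1-C6 and C5-C4, and the two single bonds between them are C3-C1 and C6-C5. Both ends of the chain are bare methylene groups: C7 and C4 each bear two hydrogens and no other group. C3, C1 and C5 each bear one hydrogen, and C6 bears the aryl ring in place of a hydrogen. The central double bond, C1-C6, is drawn with C3 and C5 cis to each other, and the aryl ring stands trans to C3 across that bond. The chlorine is the sole heteroatom of the molecule, and it lies outside the six chain carbons.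

Between the two chain ends a new bond appears: C7-C4 forms. C7-C3 drops to a single bond. C1-C6 drops to a single bond. C5-C4 drops to a single bond. C3-C1 rises to a double bond. C6-C5 rises to a double bond. No hydrogen changes its carbon. The product holds a new ring of six carbons, a cyclohexadiene, in which C4 and C7 are neighbouring methylene groups and C6 bears the chlorophenyl ring as a member of a double bond.

Both barriers are electronic energies in the gas phase, counted from the reactant at its lowest located minimum, on geometries from B3LYP-D3(BJ)/def2-SVP. Between B3LYP-D3(BJ)/def2-SVP and ωB97M-V/def2-TZVP this step's barrier moves by +2.5 kcal/mol: from 26.7 kcal/mol to 29.2 kcal/mol. Among the 171 steps of its class computed alike the median move is +1.8 kcal/mol; between +1.0 kcal/mol and +3.1 kcal/mol lie eight of ten: this step lies inside that span. Add the class's median to a barrier at B3LYP-D3(BJ)/def2-SVP: in eight of ten or more of these steps the sum lay within 1.3 kcal/mol of the barrier at ωB97M-V/def2-TZVP; on a next step of the class allow for as much. Held against this step: the sum, 28.5 kcal/mol, lies 0.7 kcal/mol from the barrier at ωB97M-V/def2-TZVP, 29.2 kcal/mol: inside the allowance.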